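A: In `C[C:5]#[C:9][CH2:3][N@+:4](C)(c1ccccc1F)[O-:6]>>C[C:5](=[C:9]=[CH2:3])[O:6][N:4](C)c1ccccc1F`, C5-O6 has to form and C3-N4 has to break.

B: What else differs between the two drawings?

A: C9-C3 rises to a double bond, and C5-C9, drawn triple on the left, is drawn double on the right. C9 stands between C5 and C3 on both sides. C5 carries the methyl group, and O6 ends up bonded to it. N4 keeps its methyl group and its fluorinated aryl ring, and the formal charges on N4 and O6 are gone on the right.

As drawn, from left to right, this step is a [2,3] shift of propargylamine N-oxides to O-allenyl hydroxylamines.

B: Where do the structures come from?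

A: The saddle point and the minima on both sides were optimised at B3LYP-D3(BJ)/def2-SVP. Every other level is a single point on those geometries.

B: How high is the barrier, and where does the product lie?

A: The level is B3LYP-D3(BJ)/def2-SVP in the gas phase, the energies are given in electronic energy and a barrier is counted from the reactant at its lowest located minimum, unless something else is named. The calculation gives a barrier of 10.6 kcal/mol at B3LYP-D3(BJ)/def2-SVP in the gas phase, in electronic energy, above the reactant at its lowest located minimum. For the whole step there is a reaction energy of -23.1 kcal/mol at B3LYP-D3(BJ)/def2-SVP in the gas phase, in electronic energy, between the reactant and the product, each at its lowest located minimum.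

B: What remains once the dispersion term is taken off?

A: The same geometries yield a barrier of 10.6 kcal/mol at B3LYP/def2-SVP//B3LYP-D3(BJ)/def2-SVP in the gas phase, in electronic energy, above the reactant at its lowest located minimum. The step as a whole comes out with a reaction energy of -25.1 kcal/mol at B3LYP/def2-SVP//B3LYP-D3(BJ)/def2-SVP in the gas phase, in electronic energy, between the reactant and the product, each at its lowest located minimum. At B3LYP-D3(BJ)/def2-SVP, in electronic energy, the D3(BJ) dispersion term moves the barrier, counted from the reactant at its lowest located minimum, by 0.0 kcal/mol: the two values count as about the same.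

B: What does PBE0-D3(BJ)/def2-TZVP give for the same saddle point?

A: On those geometries the calculation yields a barrier of 14.7 kcal/mol at PBE0-D3(BJ)/def2-TZVP//B3LYP-D3(BJ)/def2-SVP in the gas phase, in electronic energy, above the reactant at its lowest located minimum. Set against B3LYP-D3(BJ)/def2-SVP, PBE0-D3(BJ)/def2-TZVP//B3LYP-D3(BJ)/def2-SVP raises the barrier, counted from the reactant at its lowest located minimum, by 4.1 kcal/mol; both barriers are in electronic energy in the gas phase. Across the step it gives a reaction energy of -19.3 kcal/mol at PBE0-D3(BJ)/def2-TZVP//B3LYP-D3(BJ)/def2-SVP in the gas phase, in electronic energy, between the reactant and the product, each at its lowest located minimum.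

B: And M06-2X/6-31G(d)?

A: The computed answer is a barrier of 18.4 kcal/mol at M06-2X/6-31G(d)//B3LYP-D3(BJ)/def2-SVP in the gas phase, in electronic energy, above the reactant at its lowest located minimum. Set against B3LYP-D3(BJ)/def2-SVP, M06-2X/6-31G(d)//B3LYP-D3(BJ)/def2-SVP raises the barrier, counted from the reactant at its lowest located minimum, by 7.8 kcal/mol; both barriers are in electronic energy in the gas phase. Between the two minima stands a reaction energy of -19.8 kcal/mol at M06-2X/6-31G(d)//B3LYP-D3(BJ)/def2-SVP in the gas phase, in electronic energy, between the reactant and the product, each at its lowest located minimum.

B: Which values remain for ωB97X-D/6-311+G(d,p)?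

A: That calculation arrives at a barrier of 17.8 kcal/mol at ωB97X-D/6-311+G(d,p)//B3LYP-D3(BJ)/def2-SVP in the gas phase, in electronic energy, above the reactant at its lowest located minimum. Set against B3LYP-D3(BJ)/def2-SVP, ωB97X-D/6-311+G(d,p)//B3LYP-D3(BJ)/def2-SVP raises the barrier, counted from the reactant at its lowest located minimum, by 7.2 kcal/mol; both barriers are in electronic energy in the gas phase. For the whole step it has a reaction energy of -17.5 kcal/mol at ωB97X-D/6-311+G(d,p)//B3LYP-D3(BJ)/def2-SVP in the gas phase, in electronic energy, between the reactant and the product, each at its lowest located minimum.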